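Five atoms form the ring of the saddle point in `C[S@@:9]([C@@H:6](C#N)[CH3:1])=[O:5]>>N#C[CH:6]=[CH2:1].C[S:9][OH:5]`: S9, O5, H1, C1 and C6. The five bonds that change are the five sides of that ring.

As drawn, from left to right, this step is a sulfoxide syn elimination.

What does the reactant carry at these atoms? The sulfoxide `[CH3:1][C@H:6](C#N)[S@:9](C)=[O:5]` has S9 bonded to a methyl group, to C6 and, by a double bond, to O5, and S9 is a stereocentre as drawn. C6 is a second stereocentre: it carries the cyano group, one hydrogen, C1 and S9. C1 is a methyl carbon with three hydrogens, and H1 is one of them. The methyl group on S9 and the cyano group on C6 are drawn unchanged on both sides of the reaction.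

Where does H1 end up? H1-C1 breaks and H1-O5 forms, and H1-O5 is the one bond that forms as drawn. O5 now bears the former H1, and C1 keeps two hydrogens.

What happens between the carbon and the sulfur? C6-S9 breaks, and this parts the single reactant molecule into two products. C1-C6 rises to a double bond. This gives the alkene `[CH2:1]=[CH:6]C#N`, acrylonitrile, with C1 as its methylene end and C6 bearing the cyano group and one hydrogen.

What remains at sulfur? S9-O5 drops to a single bond. In `C[S:9][OH:5]`, methanesulfenic acid, S9 bears the methyl group and O5. Neither stereocentre of the reactant remains in the products.

Both barriers count from the reactant at its lowest located minimum, at B3LYP-D3(BJ)/def2-SVP in the gas phase, with geometries and harmonic frequencies of that level; in this class one molecule passes through the saddle point. Zero-point energy is what a molecule's vibrations keep at absolute zero; a barrier takes in its change from starting point to saddle point. This reaction's barrier: 19.3 kcal/mol in electronic energy, 15.5 kcal/mol with zero-point energy; the correction is -3.8 kcal/mol. 66 reactions counted for the class: a median correction of -4.0 kcal/mol, four in five between -4.3 kcal/mol and -3.6 kcal/mol. For a further reaction of the class: its electronic barrier less 4.0 kcal/mol, margin 0.4 kcal/mol: enough in at least four of five counted reactions. 19.3 kcal/mol less 4.0 kcal/mol leaves 15.3 kcal/mol; computed: 15.5 kcal/mol; the gap, 0.2 kcal/mol, lies inside the margin. With the geometries unchanged, a better level, ωB97M-V/def2-TZVP, gives this step an electronic barrier of 33.3 kcal/mol.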